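The bonds at stake can be read from `C/[C:2](C1OCCO1)=[S+:9]\[O-:6].COC(=O)[CH:5]=[CH2:1]>>COC(=O)[C@@H:5]1[C@@:2](C)(C2OCCO2)[S:9][O:6][CH2:1]1`: C2-C5 forms, O6-C1 forms, C2-S9 drops to a single bond and C5-C1 drops to a single bond. The step drawn here, read from left to right, is a 1,3-dipolar cycloaddition of a sulfine (a thiocarbonyl oxide) to an alkene. C2 carries the methyl group and the ring with two oxygens, C5 carries the ester group, and C1 is the methylene end of the alkene. In the product, C2, S9, O6, C1 and C5 make up a five-membered ring.

Before any number enters, what has to be known? First, the level at which the geometry was found: the saddle point and the minima on both sides were optimised at B3LYP-D3(BJ)/def2-SVP, and every other level here is a single point on those geometries. At the saddle point the reacting atoms form a ring of five atoms; the approach is exo, and the ester carbonyl group is s-trans to the C5-C1 double bond. Three things stay open. How far does the barrier shift when these geometries are taken to another level, and in which direction? How high is the barrier at each level? And how much energy separates the two sides of the step? The level is B3LYP-D3(BJ)/def2-SVP in the gas phase and the energies are given in electronic energy, unless something else is named; a barrier is counted from the separated molecules.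

The level with the name closest to the geometry's own comes first. For this step, going from B3LYP-D3(BJ)/def2-SVP to B3LYP/6-31G(d)//B3LYP-D3(BJ)/def2-SVP, in electronic energy in the gas phase, raises the barrier, counted from the separated molecules, by 11.6 kcal/mol. Does a different functional on a different basis set leave the number alone? For this saddle point, going from B3LYP-D3(BJ)/def2-SVP to M06-2X/def2-TZVP//B3LYP-D3(BJ)/def2-SVP, in electronic energy in the gas phase, raises the barrier, counted from the separated molecules, by 11.6 kcal/mol. Is a third name any different? Here, going from B3LYP-D3(BJ)/def2-SVP to PBE0-D3(BJ)/def2-TZVP//B3LYP-D3(BJ)/def2-SVP, in electronic energy in the gas phase, raises the barrier, counted from the separated molecules, by 9.3 kcal/mol. One functional remains, and it comes on two basis sets, which have to be asked about separately. On the geometry's own basis set, going from B3LYP-D3(BJ)/def2-SVP to ωB97X-D/def2-SVP//B3LYP-D3(BJ)/def2-SVP, in electronic energy in the gas phase, raises the barrier, counted from the separated molecules, by 5.3 kcal/mol. On the other one, going from B3LYP-D3(BJ)/def2-SVP to ωB97X-D/def2-TZVP//B3LYP-D3(BJ)/def2-SVP, in electronic energy in the gas phase, raises the barrier, counted from the separated molecules, by 15.1 kcal/mol.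

Differences alone leave the second question open. Now the barriers themselves, in the same order of levels, with the geometry's own level in front. On the geometries optimised at B3LYP-D3(BJ)/def2-SVP, the saddle point's and those of the minima on both sides, the barrier in electronic energy above the separated molecules in the gas phase comes to 8.8 kcal/mol at B3LYP-D3(BJ)/def2-SVP, 20.3 kcal/mol at B3LYP/6-31G(d), 20.4 kcal/mol at M06-2X/def2-TZVP, 18.0 kcal/mol at PBE0-D3(BJ)/def2-TZVP, 14.1 kcal/mol at ωB97X-D/def2-SVP and 23.9 kcal/mol at ωB97X-D/def2-TZVP.

The last question concerns the two sides of the step, and the levels keep their order. The calculation reports a reaction energy of -42.7 kcal/mol in electronic energy between the separate, relaxed molecules of the two sides at B3LYP-D3(BJ)/def2-SVP in the gas phase. Beside it stands a reaction energy of -30.8 kcal/mol in electronic energy between the separate, relaxed molecules of the two sides at B3LYP/6-31G(d)//B3LYP-D3(BJ)/def2-SVP in the gas phase. The next level brings a reaction energy of -35.0 kcal/mol in electronic energy between the separate, relaxed molecules of the two sides at M06-2X/def2-TZVP//B3LYP-D3(BJ)/def2-SVP in the gas phase. Then comes a reaction energy of -32.6 kcal/mol in electronic energy between the separate, relaxed molecules of the two sides at PBE0-D3(BJ)/def2-TZVP//B3LYP-D3(BJ)/def2-SVP in the gas phase. The one functional on two basis sets closes the account with a reaction energy of -48.4 kcal/mol in electronic energy between the separate, relaxed molecules of the two sides at ωB97X-D/def2-SVP//B3LYP-D3(BJ)/def2-SVP in the gas phase and a reaction energy of -30.3 kcal/mol in electronic energy between the separate, relaxed molecules of the two sides at ωB97X-D/def2-TZVP//B3LYP-D3(BJ)/def2-SVP in the gas phase.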